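We start with what hangs on the reacting atoms in `C[C:4]#[N+:3][CH2-:8].C[C:1]#[C:9]C1CCC1>>C[C:4]1=[N:3][CH2:8][C:1](C)=[C:9]1C1CCC1`. On the left, C4 carries a methyl group, and N3, with its formal positive charge, stands between C4 and the methylene end C8, which has the formal negative charge. In the partner, C1 carries a methyl group and C9 carries a cyclobutyl ring. Two bonds must form, C4-C9 and C8-C1. The drawn product holds a five-membered ring.

The step drawn here, read from left to right, is a 1,3-dipolar cycloaddition of a nitrile ylide to an alkyne.

Before any energy, let us follow the reasoning of a forecaster who saw only these structures. The forecaster reasoned that C8 should be strongly nucleophilic. It reasoned that the alkyl groups on both alkyne carbons would raise the orbitals of the alkyne and make it a weak electrophile. The forecaster expected the filled orbital of the ylide and the empty orbital of the alkyne to govern the addition, and it expected a real barrier from that meeting. For the far end of the path, the forecaster reasoned that two new carbon-carbon sigma bonds would replace a carbon-carbon pi bond and the weak pi system of the bent ylide. It expected a negative reaction energy from that trade.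

So how high is the climb? Barriers are counted from the separated molecules; unless something else is named they are given in electronic energy, in the gas phase, at ωB97M-V/def2-TZVP//B3LYP-D3(BJ)/def2-SVP. Counted that way, the calculation arrives at a barrier in electronic energy above the separated molecules at ωB97M-V/def2-TZVP//B3LYP-D3(BJ)/def2-SVP in the gas phase that comes to 10.4 kcal/mol. The blind forecast of 12.0 kcal/mol for the barrier in electronic energy above the separated molecules at ωB97M-V/def2-TZVP//B3LYP-D3(BJ)/def2-SVP in the gas phase lies 1.6 kcal/mol over the calculated value and counts as a hit.

Now let us move the zero. The two partners can also begin from the complex that they form, the minimum at the reactant end of the path. From there we read a barrier in electronic energy above the complex of the two partners at ωB97M-V/def2-TZVP//B3LYP-D3(BJ)/def2-SVP in the gas phase that comes to 14.0 kcal/mol.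

Let us set the two zeros side by side once more, now at the method that made the geometries. Here, counted from the complex of the two partners the barrier in electronic energy at B3LYP-D3(BJ)/def2-SVP in the gas phase is 4.8 kcal/mol higher than counted from the separated molecules. The depth of the complex is no sharp number here: in a double-zeta basis close partners borrow each other's basis functions, and that lowers both the complex and the transition state by a few kcal/mol against the separated molecules.

Next we hold the structures still and change the method alone. Keeping the structures of the saddle point and of the minima on both sides as B3LYP-D3(BJ)/def2-SVP gave them, the barrier in electronic energy above the separated molecules in the gas phase is 7.9 kcal/mol at B3LYP-D3(BJ)/def2-SVP, 9.8 kcal/mol at M06-2X/6-311+G(d,p), 8.3 kcal/mol at M06-2X/6-31G(d), 10.6 kcal/mol at ωB97X-D/6-311+G(d,p) and 10.4 kcal/mol at ωB97M-V/def2-TZVP. Taken one at a time, in electronic energy in the gas phase, the change from B3LYP-D3(BJ)/def2-SVP to M06-2X/6-31G(d)//B3LYP-D3(BJ)/def2-SVP moves the barrier, counted from the separated molecules, by 0.4 kcal/mol, which counts as about the same. Then in electronic energy in the gas phase, the change from B3LYP-D3(BJ)/def2-SVP to M06-2X/6-311+G(d,p)//B3LYP-D3(BJ)/def2-SVP raises the barrier, counted from the separated molecules, by 1.9 kcal/mol. And in electronic energy in the gas phase, the change from B3LYP-D3(BJ)/def2-SVP to ωB97X-D/6-311+G(d,p)//B3LYP-D3(BJ)/def2-SVP raises the barrier, counted from the separated molecules, by 2.7 kcal/mol.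

Last, we surround the molecules with a continuum. Going from the gas phase to a conductor-like polarizable continuum model of acetonitrile at B3LYP-D3(BJ)/def2-SVP, in electronic energy, raises the barrier, counted from the separated molecules, by 1.8 kcal/mol. Beside that, going from the gas phase to the SMD (solvation model based on density) continuum model of acetonitrile at B3LYP-D3(BJ)/def2-SVP, in electronic energy, raises the barrier, counted from the separated molecules, by 2.2 kcal/mol. For the other solvent, going from the gas phase to the SMD (solvation model based on density) continuum model of toluene at B3LYP-D3(BJ)/def2-SVP, in electronic energy, raises the barrier, counted from the separated molecules, by 2.0 kcal/mol.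

Where does the step lead? The step has a -84.6 kcal/mol reaction energy in electronic energy between the minima at the two ends of the path at B3LYP-D3(BJ)/def2-SVP in the gas phase. It also has a -90.2 kcal/mol reaction energy in electronic energy between the minima at the two ends of the path at ωB97M-V/def2-TZVP//B3LYP-D3(BJ)/def2-SVP in the gas phase. We also find a -93.9 kcal/mol reaction energy in electronic energy between the separate, relaxed molecules of the two sides at ωB97M-V/def2-TZVP//B3LYP-D3(BJ)/def2-SVP in the gas phase. The blind forecast of -70.0 kcal/mol for the reaction energy in electronic energy between the separate, relaxed molecules of the two sides at ωB97M-V/def2-TZVP//B3LYP-D3(BJ)/def2-SVP in the gas phase lies 23.9 kcal/mol over the calculated value.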